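Student: When people quote "the barrier" of a step, which number do they mean?

Tutor: Start from the bonds in `CC(=O)[CH:1]=[N+:4]=[N-:7].C[C:6](C)=[CH:9]C1CC1>>CC(=O)[C@H:1]1[N:4]=[N:7][C@@H:9](C2CC2)[C:6]1(C)C`: C1-C6 forms and N7-C9 forms, so a ring closes through C1, N4, N7, C9 and C6. C1-N4 and C6-C9 each drop to a single bond. The step drawn here, read from left to right, is a 1,3-dipolar cycloaddition of a diazo compound to an alkene. In the transition state the reacting atoms form a ring of five atoms, and the carbonyl group on C1 is s-trans.

How high is that saddle point above the two starting molecules? How does its height depend on the kind of energy we count? We need a convention before any height: unless something else is named, an energy here is an electronic energy at ωB97M-V/def2-TZVP on geometries from B3LYP-D3(BJ)/def2-SVP in the gas phase and a barrier is counted from the separated molecules. On that convention the calculation gives a 22.1 kcal/mol barrier in electronic energy above the separated molecules at ωB97M-V/def2-TZVP//B3LYP-D3(BJ)/def2-SVP in the gas phase.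

Now go from one kind of energy to the next. Zero-point energy is the vibrational energy a molecule keeps even at absolute zero. With it included, the step has a 23.5 kcal/mol barrier in electronic energy with zero-point energy above the separated molecules at ωB97M-V/def2-TZVP//B3LYP-D3(BJ)/def2-SVP in the gas phase. As a shift, at B3LYP-D3(BJ)/def2-SVP in the gas phase, electronic energy with zero-point energy in place of electronic energy raises the barrier, counted from the separated molecules, by 1.4 kcal/mol.

Enthalpy is the next kind, and the step then has a 22.8 kcal/mol barrier in enthalpy above the separated molecules at ωB97M-V/def2-TZVP//B3LYP-D3(BJ)/def2-SVP in the gas phase. As a shift, at B3LYP-D3(BJ)/def2-SVP in the gas phase, enthalpy in place of electronic energy moves the barrier, counted from the separated molecules, by 0.7 kcal/mol: the two values count as about the same.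

Free energy comes next, with a 37.1 kcal/mol barrier in free energy (harmonic, 1 atm) above the separated molecules at ωB97M-V/def2-TZVP//B3LYP-D3(BJ)/def2-SVP in the gas phase for the step. Seen as a shift, at B3LYP-D3(BJ)/def2-SVP in the gas phase, free energy (harmonic, 1 atm) in place of electronic energy raises the barrier, counted from the separated molecules, by 15.0 kcal/mol. The treatment of low modes is another choice, and it gives a 37.7 kcal/mol barrier in free energy (low modes after Grimme, 1 atm) above the separated molecules at ωB97M-V/def2-TZVP//B3LYP-D3(BJ)/def2-SVP in the gas phase. In shift form, at B3LYP-D3(BJ)/def2-SVP in the gas phase, free energy (low modes after Grimme, 1 atm) in place of electronic energy raises the barrier, counted from the separated molecules, by 15.6 kcal/mol.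

The standard state is the remaining choice. With the harmonic treatment the step has a 35.2 kcal/mol barrier in free energy (harmonic, 1 M) above the separated molecules at ωB97M-V/def2-TZVP//B3LYP-D3(BJ)/def2-SVP in the gas phase. In shift form, at B3LYP-D3(BJ)/def2-SVP in the gas phase, free energy (harmonic, 1 M) in place of electronic energy raises the barrier, counted from the separated molecules, by 13.1 kcal/mol. With the other treatment of low modes it has a 35.8 kcal/mol barrier in free energy (low modes after Grimme, 1 M) above the separated molecules at ωB97M-V/def2-TZVP//B3LYP-D3(BJ)/def2-SVP in the gas phase. As a shift, at B3LYP-D3(BJ)/def2-SVP in the gas phase, free energy (low modes after Grimme, 1 M) in place of electronic energy raises the barrier, counted from the separated molecules, by 13.7 kcal/mol.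

Now for where the step leads. The path ends with a reaction energy of -12.4 kcal/mol in electronic energy between the minima at the two ends of the path at B3LYP-D3(BJ)/def2-SVP in the gas phase. The step has a reaction energy of -22.0 kcal/mol in electronic energy between the minima at the two ends of the path at ωB97M-V/def2-TZVP//B3LYP-D3(BJ)/def2-SVP in the gas phase.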